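Both reactants are five-membered rings, `CC(=O)OC[C:4]1=[CH:3][C@H:6](C)[S:8](=O)(=O)[CH2:9]1` and `C[C@H:6]1[CH:3]=[C:4](C(C)(C)C)[CH2:9][S:8]1(=O)=O`. In each, S8 carries two oxygens and is bonded to C6, which bears a methyl group, and to C9, a methylene carbon. C3 and C4 share the ring double bond. The group that varies sits on C4: acetoxymethyl in one member, tert-butyl in the other. C4 is joined to C9, so the change stands next to a carbon that loses its bond to sulfur, and two bonds away from S8.

What has to happen can be read from the drawing. The acetoxymethyl member runs as `CC(=O)OC[C:4]1=[CH:3][C@H:6](C)[S:8](=O)(=O)[CH2:9]1>>CC(=O)OC[C:4](/[CH:3]=[CH:6]/C)=[CH2:9].O=[S:8]=O`. C6-S8 and C9-S8 break and sulfur dioxide leaves. C6-C3 rises to a double bond, C4-C9 rises to a double bond, and C3-C4 drops to a single bond. The same bonds change in the tert-butyl member.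

What should the group on C4 do to the barrier? The forecaster assumed that neither group would conjugate with the developing diene. It reasoned that the tert-butyl group would be the stronger donor and that the ester oxygen would draw density away from C4. It also expected the opening ring to relieve the tert-butyl group of a burden carried in the reactant. The forecaster concluded that the tert-butyl member would have the lower barrier, and it guessed a gap between the two.

The level is ωB97M-V/def2-TZVP//B3LYP-D3(BJ)/def2-SVP in the gas phase and the energies are given in electronic energy, unless something else is named; a barrier is counted from the reactant at its lowest located minimum. The blind forecast that the tert-butyl member would have the lower barrier does not hold: the barrier in electronic energy above the reactant at its lowest located minimum at ωB97M-V/def2-TZVP//B3LYP-D3(BJ)/def2-SVP in the gas phase for the acetoxymethyl member, 30.7 kcal/mol, is lower than that for the tert-butyl member, 34.4 kcal/mol. As for the size of the gap, the blind forecast of 1.2 kcal/mol for the gap by which the tert-butyl member would lie below the other, both barriers taken in electronic energy above the reactant at its lowest located minimum at ωB97M-V/def2-TZVP//B3LYP-D3(BJ)/def2-SVP in the gas phase, came out 4.9 kcal/mol too large. In the calculation, the barrier in electronic energy above the reactant at its lowest located minimum at ωB97M-V/def2-TZVP//B3LYP-D3(BJ)/def2-SVP in the gas phase of the tert-butyl member lies 3.7 kcal/mol above that of the acetoxymethyl member.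

What differs at the transition state? The group on C4 stands next to C9. The next bond to ask about is C9-S8. In the optimised structures, C9-S8 at the transition state of the tert-butyl member, 2.14 Å, is shorter than that bond at the transition state of the acetoxymethyl member, 2.22 Å. The other breaking bond is C6-S8, at the carbon with the methyl group, and here C6-S8 at the transition state of the acetoxymethyl member, 2.40 Å, is shorter than that bond at the transition state of the tert-butyl member, 2.44 Å. Read within each structure, C6-S8 at the transition state of the acetoxymethyl member, 2.40 Å, is longer than C9-S8, 2.22 Å, and C9-S8 at the transition state of the tert-butyl member, 2.14 Å, is shorter than C6-S8, 2.44 Å.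

How evenly do the two bonds break? The bond orders are of Wiberg's kind, in the IAO basis, at B3LYP-D3(BJ)/def2-SVP. The two members are about the same in the mean share of their change in bond order that the two breaking bonds have made and the synchronicity, all at the transition state. Along the path, the transition state is central in both members.

Where does the step end? Both members give sulfur dioxide and a diene, and the calculation finds that the reaction energy in electronic energy between the separate, relaxed molecules of the two sides at ωB97M-V/def2-TZVP//B3LYP-D3(BJ)/def2-SVP in the gas phase for the acetoxymethyl member, 17.7 kcal/mol, is lower than that for the tert-butyl member, 21.6 kcal/mol.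

Does the barrier go along with a bond length at the transition state?

In this pair the lower barrier in electronic energy above the reactant at its lowest located minimum at ωB97M-V/def2-TZVP//B3LYP-D3(BJ)/def2-SVP in the gas phase goes with the longer C9-S8 distance at the transition state.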